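Bonds to sort out in `C[CH:7]=[C:9]=O.C[CH:4]=[C:2]=O>>C[C@@H:7]1[C:9](=O)[C@H:4](C)[C:2]1=O`: C7-C2 forms and C9-C4 forms. C7-C9 drops to a single bond, and C4-C2 drops to a single bond. The step drawn here, read from left to right, is a [2+2] cycloaddition of two ketenes to a cyclobutane-1,3-dione.

Now the molecules, atom by atom, for when I come back to this. The two reactants are one and the same compound, methylketene, `CC=C=O`, drawn twice with different labels: `C[CH:7]=[C:9]=O` is one partner and `C[CH:4]=[C:2]=O` is the other. Each is a short chain of carbon, carbon and oxygen with two consecutive double bonds. In the partner labelled with C7 and C9, C7 carries one hydrogen and one methyl group and is double-bonded to C9. C9 carries no hydrogen: its two double bonds go to C7 and to its oxygen. The other partner repeats this exactly, with C4 in the place of C7 and C2 in the place of C9.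

Each ketene therefore brings two reacting carbons of different kinds: a methyl-bearing carbon and a carbonyl carbon. The new bonds pair unlike ends. C7-C2 joins the methyl-bearing carbon C7 to the carbonyl carbon C2, and C9-C4 joins the carbonyl carbon C9 to the methyl-bearing carbon C4. Neither new bond links two methyl-bearing carbons or two carbonyl carbons.

The product is `C[C@H]1C(=O)[C@@H](C)C1=O`, with labels `C[C@@H:7]1[C:9](=O)[C@H:4](C)[C:2]1=O`. Its ring has four members, and going round it one meets C7, C9, C4 and C2. C7 and C4 stand opposite each other, each with one hydrogen and one methyl group. C9 and C2 stand opposite each other, each with a doubly bonded oxygen. Both neighbours of C7 in the ring are therefore carbonyl carbons, and the same goes for C4. Each methyl group stays on the carbon that brought it, and each oxygen stays on its own carbon, still doubly bonded. The product as drawn has stereocentres at C7 and C4.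

The substituents at the reacting atoms are just these: one methyl group and one hydrogen on each of C7 and C4, and one oxygen on each of C9 and C2.

Counted from the complex of the two partners, the energies are electronic, at B3LYP-D3(BJ)/def2-SVP in the gas phase; how far a bond has come is measured by the share made of its change in Wiberg bond order from end to end of the path. The step has a barrier of 16.0 kcal/mol and a reaction energy of -25.5 kcal/mol. At the saddle point C7-C2 measures 1.75 Å (bond order 0.60) and C9-C4 measures 2.73 Å (bond order 0.14). The 68 steps of its class, computed alike, have a median of 39% for how far the two forming bonds have come at the saddle point, and eight of ten lie between 29% and 47%; here it is 40% on the mean: this step lies inside that span. These steps split at their median reaction energy, -27.8 kcal/mol: the more downhill half has its saddle points at a median of 33%, the other half at 43%: in this class the bonds have come less far at the saddle points of the more downhill steps; this step is of the less downhill half. Its class beside two others computed alike, in the order of their median reaction energies; each gives that median and the median of how far the bonds have come at the saddle points: 158 steps of the kind a 1,3-dipolar cycloaddition of an azimine to an alkyne: -51.5 kcal/mol, 30%; this step's own class, 68 steps: -27.8 kcal/mol, 39%; 46 steps of the kind a 1,3-shift of a silyl group from nitrogen to oxygen: +9.2 kcal/mol, 51%. In 99 of every 100 steps of this step's class the bond that stands in C7-C2's place is further along at the saddle point than the one in C9-C4's, in 1 the other way round; in 0 the two are level or no call can be made; in this step C7-C2 is the further along.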